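`O=C(C(F)(F)F)[C:6](=[CH2:8])[CH2:3][CH2:5][C:1](C(=O)C(F)(F)F)=[CH2:2]`

What is the barrier of this step, and how does its value depend on the kind of energy quoted and on the point from which it is counted?

The ring in which the bonds change has six atoms, C8, C6, C3, C5, C1 and C2, and at the transition state they lie as a boat. They belong to the reaction `O=C(C(F)(F)F)[C:6](=[CH2:8])[CH2:3][CH2:5][C:1](C(=O)C(F)(F)F)=[CH2:2]>>O=C(C(F)(F)F)[C:6]([CH2:8][CH2:2][C:1](C(=O)C(F)(F)F)=[CH2:5])=[CH2:3]`. As drawn, from left to right, this step is a Cope rearrangement. The molecules on the two sides of this step are the same, though atoms have changed places: the step is degenerate.

Reading the two sides of the drawing, C8-C2 forms and C3-C5 breaks. C6-C3 rises to a double bond and C5-C1 rises to a double bond, while C8-C6 drops to a single bond and C1-C2 drops to a single bond. C6 and C1 each carry a carbonyl group that bears a trifluoromethyl group.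

How high does the saddle point stand, what happens to that figure as one kind of energy replaces another, and what happens when the zero moves? For the energies of this answer, unless something else is named, barriers are counted from the reactant at its lowest located minimum and given in electronic energy, in the gas phase, at ωB97M-V/def2-TZVP//B3LYP-D3(BJ)/def2-SVP. The calculation finds a barrier that comes to 42.8 kcal/mol in electronic energy above the reactant at its lowest located minimum at ωB97M-V/def2-TZVP//B3LYP-D3(BJ)/def2-SVP in the gas phase.

Zero-point energy comes next, and with it the saddle point carries a barrier that comes to 41.4 kcal/mol in electronic energy with zero-point energy above the reactant at its lowest located minimum at ωB97M-V/def2-TZVP//B3LYP-D3(BJ)/def2-SVP in the gas phase. Enthalpy brings a barrier that comes to 41.1 kcal/mol in enthalpy above the reactant at its lowest located minimum at ωB97M-V/def2-TZVP//B3LYP-D3(BJ)/def2-SVP in the gas phase.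

The free energy of activation is the difference in Gibbs free energy between the transition state and the reactant, the quantity that enters the rate constant of the step. The harmonic treatment yields a barrier that comes to 42.1 kcal/mol in free energy (harmonic, 1 atm) above the reactant at its lowest located minimum at ωB97M-V/def2-TZVP//B3LYP-D3(BJ)/def2-SVP in the gas phase. Its counterpart at the other standard state is a barrier that comes to 42.1 kcal/mol in free energy (harmonic, 1 M) above the reactant at its lowest located minimum at ωB97M-V/def2-TZVP//B3LYP-D3(BJ)/def2-SVP in the gas phase. Treating the low modes separately brings a barrier that comes to 42.1 kcal/mol in free energy (low modes after Grimme, 1 atm) above the reactant at its lowest located minimum at ωB97M-V/def2-TZVP//B3LYP-D3(BJ)/def2-SVP in the gas phase, and the other standard state brings a barrier that comes to 42.1 kcal/mol in free energy (low modes after Grimme, 1 M) above the reactant at its lowest located minimum at ωB97M-V/def2-TZVP//B3LYP-D3(BJ)/def2-SVP in the gas phase.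

How large are these shifts with the method that supplied the geometries? At B3LYP-D3(BJ)/def2-SVP in the gas phase, electronic energy with zero-point energy in place of electronic energy lowers the barrier, counted from the reactant at its lowest located minimum, by 1.4 kcal/mol. At B3LYP-D3(BJ)/def2-SVP in the gas phase, enthalpy in place of electronic energy lowers the barrier, counted from the reactant at its lowest located minimum, by 1.7 kcal/mol. At B3LYP-D3(BJ)/def2-SVP in the gas phase, free energy (harmonic, 1 atm) in place of electronic energy moves the barrier, counted from the reactant at its lowest located minimum, by 0.7 kcal/mol: the two values count as about the same. At B3LYP-D3(BJ)/def2-SVP in the gas phase, free energy (harmonic, 1 M) in place of electronic energy moves the barrier, counted from the reactant at its lowest located minimum, by 0.7 kcal/mol: the two values count as about the same. At B3LYP-D3(BJ)/def2-SVP in the gas phase, free energy (low modes after Grimme, 1 atm) in place of electronic energy moves the barrier, counted from the reactant at its lowest located minimum, by 0.7 kcal/mol: the two values count as about the same. At B3LYP-D3(BJ)/def2-SVP in the gas phase, free energy (low modes after Grimme, 1 M) in place of electronic energy moves the barrier, counted from the reactant at its lowest located minimum, by 0.7 kcal/mol: the two values count as about the same.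

From where is the barrier counted? The path itself begins at a minimum of its own, and from that starting point the calculation places a barrier that comes to 40.3 kcal/mol in electronic energy above the minimum at the reactant end of the path at ωB97M-V/def2-TZVP//B3LYP-D3(BJ)/def2-SVP in the gas phase.

Where does the step lead? The step has a 0.0 kcal/mol reaction energy in electronic energy between the minima at the two ends of the path at B3LYP-D3(BJ)/def2-SVP in the gas phase. It shows a 0.0 kcal/mol reaction energy in electronic energy between the minima at the two ends of the path at ωB97M-V/def2-TZVP//B3LYP-D3(BJ)/def2-SVP in the gas phase.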